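Let us put on the board what the forecaster could see, and what not. It had the two drawn structures, the list of bonds that change, the level and the medium. It had no energy, no distance and no bond order from any calculation.

The reactant is `C/[CH:1]=[CH:4]/O[C:5](=O)[NH2:8]`. C1 carries the methyl group and is joined by the double bond to C4. C4 carries the oxygen, and that oxygen leads on to the carbonyl carbon C5, where the amino nitrogen N8 sits. The product is `C[CH:1]([CH:4]1O[C:5]1=O)[NH2:8]`. Reading from one drawing to the other, C5-C4 forms and closes a three-membered ring with the oxygen. N8-C1 forms, C5-N8 breaks, and C4-C1 drops to a single bond. The amino group therefore leaves the carbonyl carbon and ends on the carbon that bears the methyl group. At the saddle point the reacting atoms C1, C4, C5 and N8 make a ring of four atoms.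

Now the reasoning from the drawings alone. The forecaster reasoned that the small lactone ring of the product would be costly to make. It thought the step should therefore run against the energy. The forecaster argued that the methyl group on C1 and the lone pair on nitrogen could help somewhat, yet it judged that neither would outweigh the cost of the ring. From this it expected a very high barrier. The forecaster pictured the skeleton as almost wholly reorganised at the saddle point, so it expected a late transition state. The departing bond from nitrogen to C5 should then be strongly stretched. The forecaster thought the new bond from nitrogen to C1 would be the longer of the two, since it pictured nitrogen arriving only as the ring closes.

We turn to the optimised saddle point, and we start with geometry. At its start the carbamate has C5-N8 measuring 1.36 Å at the reactant end of the path. The saddle point has N8-C1 measuring 1.95 Å at the transition state. On that distance, the forecast of 2.05 Å for N8-C1 came out 0.10 Å too long, which counts as a hit. The bond that nitrogen gives up comes next on the board, and we find C5-N8 measuring 1.54 Å. The forecast of 1.95 Å for C5-N8 came out 0.41 Å too long. The ring-closing contact completes the set, as C5-C4 measuring 1.66 Å.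

How far has each bond come? A word on definitions: the charges are IAO charges and the bond orders are of Wiberg's kind, in the IAO basis, at B3LYP-D3(BJ)/def2-SVP. For the ring closure, C5-C4 stands at 59% of its change in bond order at the transition state. For the arriving nitrogen, N8-C1 stands at 48% of its change in bond order, and for its departure, C5-N8 stands at 32% of its change in bond order. Across the set, on average the three forming and breaking bonds stand at 46% of their change in bond order. As to where the saddle point lies on the path, the blind forecast that the transition state would be late does not hold: this is a central transition state.

What remains is the height of the climb. Our convention is this: unless something else is named, an energy here is an electronic energy at M06-2X/def2-TZVP on geometries from B3LYP-D3(BJ)/def2-SVP in the gas phase, and a barrier is counted from the minimum at the reactant end of the path. The step from carbamate to lactone comes with a 33.7 kcal/mol reaction energy in electronic energy between the minima at the two ends of the path at M06-2X/def2-TZVP//B3LYP-D3(BJ)/def2-SVP in the gas phase. For the climb itself we write down a barrier in electronic energy above the minimum at the reactant end of the path at M06-2X/def2-TZVP//B3LYP-D3(BJ)/def2-SVP in the gas phase that comes to 86.3 kcal/mol. Against that figure, the blind forecast of 55.0 kcal/mol for the barrier in electronic energy above the minimum at the reactant end of the path at M06-2X/def2-TZVP//B3LYP-D3(BJ)/def2-SVP in the gas phase came out 31.3 kcal/mol too low.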